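How high is the barrier of this step, and what does that number depend on? In `C/[N+:2]([O-:1])=[CH:9]/c1ccc(Cl)cc1` the nitrone carbon C9 bears a hydrogen and a para-chlorophenyl group, and N2 bears a methyl group and the oxygen O1. In `c1coc([C:4]#[CH:7])n1` the terminal carbon C7 bears a hydrogen, and the inner alkyne carbon C4 bears an oxazole ring. The step as drawn is `C/[N+:2]([O-:1])=[CH:9]/c1ccc(Cl)cc1.c1coc([C:4]#[CH:7])n1>>C[N:2]1[O:1][C:4](c2ncco2)=[CH:7][C@H:9]1c1ccc(Cl)cc1`.

The step drawn here, read from left to right, is a 1,3-dipolar cycloaddition of a nitrone to an alkyne.

Two bonds form, C9-C7 and O1-C4. The product holds a five-membered ring of O1, N2, C9, C7 and C4, with C9-N2 as a single bond and C7-C4 as a double bond.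

The forecaster reasoned that conjugation of the chlorophenyl group with the nitrone would raise the barrier a little. It thought that the electron-poor heteroaryl alkyne would compensate, since the orbital gap between the partners should narrow. It also expected a cost for bending the two alkyne substituents out of linearity. The forecaster reasoned that exchanging two pi bonds for two sigma bonds would make the step exothermic, and it thought that the lost aryl conjugation and the weak nitrogen-oxygen bond of the ring would temper this.

For the calculation, here the level is ωB97M-V/def2-TZVP//B3LYP-D3(BJ)/def2-SVP in the gas phase, energies are told in electronic energy and a barrier is measured from the separated molecules, save where something else is named. The calculation finds a 13.9 kcal/mol barrier above the separated molecules, in electronic energy at ωB97M-V/def2-TZVP//B3LYP-D3(BJ)/def2-SVP in the gas phase. The blind forecast of 17.0 kcal/mol for the barrier in electronic energy above the separated molecules at ωB97M-V/def2-TZVP//B3LYP-D3(BJ)/def2-SVP in the gas phase proved 3.1 kcal/mol too high.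

The two partners also form a complex at the reactant end of the path, and that minimum is a starting point of its own. The same saddle point shows a 21.1 kcal/mol barrier above the complex of the two partners, in electronic energy at ωB97M-V/def2-TZVP//B3LYP-D3(BJ)/def2-SVP in the gas phase. The distance between the two zeros can be read at the level that supplied the geometries. Counted from the complex of the two partners the barrier in electronic energy at B3LYP-D3(BJ)/def2-SVP in the gas phase is 9.8 kcal/mol higher than counted from the separated molecules. Keep basis-set superposition in mind: with a double-zeta basis, partners that sit close use each other's basis functions, so the complex and the saddle point both come out a few kcal/mol too low relative to the separated molecules.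

The next thing to vary is the level of theory. Keeping the structures of the saddle point and of the minima on both sides as B3LYP-D3(BJ)/def2-SVP gave them, the barrier in electronic energy above the separated molecules in the gas phase is 9.7 kcal/mol at B3LYP-D3(BJ)/def2-SVP, 14.1 kcal/mol at M06-2X/6-311+G(d,p), 16.3 kcal/mol at M06-2X/def2-TZVP, 14.7 kcal/mol at ωB97X-D/6-311+G(d,p) and 13.9 kcal/mol at ωB97M-V/def2-TZVP. Each of these single-point levels has a shift of its own against the level of the geometries. For the first of them, in electronic energy in the gas phase, the change from B3LYP-D3(BJ)/def2-SVP to M06-2X/6-311+G(d,p)//B3LYP-D3(BJ)/def2-SVP raises the barrier, counted from the separated molecules, by 4.4 kcal/mol. For the second, in electronic energy in the gas phase, the change from B3LYP-D3(BJ)/def2-SVP to M06-2X/def2-TZVP//B3LYP-D3(BJ)/def2-SVP raises the barrier, counted from the separated molecules, by 6.6 kcal/mol. For the third, in electronic energy in the gas phase, the change from B3LYP-D3(BJ)/def2-SVP to ωB97X-D/6-311+G(d,p)//B3LYP-D3(BJ)/def2-SVP raises the barrier, counted from the separated molecules, by 5.0 kcal/mol.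

What remains is where the step leads. The step shows a reaction energy that comes to -35.0 kcal/mol between the minima at the two ends of the path, in electronic energy at B3LYP-D3(BJ)/def2-SVP in the gas phase. The step has a reaction energy that comes to -41.3 kcal/mol between the minima at the two ends of the path, in electronic energy at ωB97M-V/def2-TZVP//B3LYP-D3(BJ)/def2-SVP in the gas phase. The step comes with a reaction energy that comes to -48.3 kcal/mol between the separate, relaxed molecules of the two sides, in electronic energy at ωB97M-V/def2-TZVP//B3LYP-D3(BJ)/def2-SVP in the gas phase. The blind forecast of -35.0 kcal/mol for the reaction energy in electronic energy between the separate, relaxed molecules of the two sides at ωB97M-V/def2-TZVP//B3LYP-D3(BJ)/def2-SVP in the gas phase proved 13.3 kcal/mol too high.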